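Look at the left side of `C[Se@@:3]([CH2:1][C:5](c1ncco1)=[CH2:2])=[O:7]>>C[Se:3][O:7][CH2:2][C:5](c1ncco1)=[CH2:1]` and read off which groups sit at the reacting atoms: Se3 carries a methyl group and the oxygen O7, and its third partner is the methylene carbon C1, which links it to C5. The step drawn here, read from left to right, is a [2,3]-sigmatropic rearrangement of an allylic sulfoxide or selenoxide (the Mislow-Evans type). And what is C5? It is an alkene carbon bearing an oxazole ring, attached through the ring carbon that stands between the ring nitrogen and the ring oxygen. Its double bond runs to C2, a terminal methylene. Se3 is drawn with a defined configuration on this side. Now, what is new on the product side? C2-O7 forms, and C2 becomes a methylene carbon bonded to oxygen. What is gone? C1-Se3 breaks, and C1 becomes the terminal methylene of the product. C5-C1 rises to a double bond, and C2-C5 drops to a single bond. Se3-O7 drops to a single bond as well. What do you have on the right, then? An alkene whose oxygen O7 bridges C2 and Se3, with Se3 bonded only to O7 and its methyl group, and drawn with no configuration. The comparison is of electronic energies in the gas phase; one set of geometries, optimised at B3LYP-D3(BJ)/def2-SVP, serves both levels; reaction energies are differences between the reactant and the product, each at its lowest located minimum. This step's reaction energy reads -16.6 kcal/mol at B3LYP-D3(BJ)/def2-SVP and -12.0 kcal/mol at ωB97M-V/def2-TZVP: the reaction energy shifts by +4.6 kcal/mol. For this class (139 counted steps), the median shift is +8.8 kcal/mol and eight of ten fall between +2.1 kcal/mol and +10.7 kcal/mol; this step, one of those counted, lies inside that span. Given a further step of the class, the estimate of the reaction energy at ωB97M-V/def2-TZVP is the value at B3LYP-D3(BJ)/def2-SVP plus 8.8 kcal/mol, allowing 6.7 kcal/mol, as far as that span reaches from the median; that margin is on the change of level alone. On this step: -16.6 kcal/mol plus 8.8 kcal/mol gives -7.8 kcal/mol; the calculation at ωB97M-V/def2-TZVP has -12.0 kcal/mol, a gap of 4.2 kcal/mol, inside the margin.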